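`CC(=O)c1ccc([S@:6](=O)[O:9][CH2:4][C:3]#[C:5]C)cc1`

Let us start with the ring of five atoms at the saddle point, S6, O9, C4, C3 and C5, in which the bonds change, and write the step on the board: `CC(=O)c1ccc([S@:6](=O)[O:9][CH2:4][C:3]#[C:5]C)cc1>>CC(=O)c1ccc([S:6](=O)([C:5](C)=[C:3]=[CH2:4])=[O:9])cc1`.

We read the left side atom by atom. S6 carries the aryl group with its acetyl substituent, one oxygen that stays a terminal oxygen, and O9. O9 is bonded to the methylene carbon C4, C4 to C3, and C3 is joined by a triple bond to C5, which bears a methyl group. On the right side S6 is bonded to C5, and C5 still bears its methyl group. C5, C3 and C4 now form a chain of two double bonds that ends in a methylene group.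

So C5-S6 forms and C4-O9 breaks. C3-C4 rises to a double bond, O9-S6 rises to a double bond, and C5-C3, a triple bond on the left, is a double bond on the right. The aryl group stays bonded to S6 throughout.

The step drawn here, read from left to right, is a [2,3] rearrangement of a propargyl sulfinate to an allenyl sulfone.

Two things are open for us. How high does the saddle point lie above the sulfinate? And how far does that number differ from one level to another?

The saddle point and the minima on both sides are optimised at B3LYP-D3(BJ)/def2-SVP, and every other level here is a single point on those structures. Here the level is B3LYP-D3(BJ)/def2-SVP in the gas phase, energies are told in electronic energy and a barrier is measured from the minimum at the reactant end of the path, save where something else is named.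

The optimised structures give a barrier of 33.6 kcal/mol in electronic energy above the minimum at the reactant end of the path at B3LYP-D3(BJ)/def2-SVP in the gas phase. Beside it on the board goes a reaction energy that comes to -0.2 kcal/mol in electronic energy between the minima at the two ends of the path at B3LYP-D3(BJ)/def2-SVP in the gas phase.

We take the two M06-2X/def2-TZVP and M06-2X/6-311+G(d,p) single points one after the other, beginning with the second of these. The calculation gives a barrier of 38.4 kcal/mol in electronic energy above the minimum at the reactant end of the path at M06-2X/6-311+G(d,p)//B3LYP-D3(BJ)/def2-SVP in the gas phase. For the two ends of the step, this level has a reaction energy that comes to 1.2 kcal/mol in electronic energy between the minima at the two ends of the path at M06-2X/6-311+G(d,p)//B3LYP-D3(BJ)/def2-SVP in the gas phase. With B3LYP-D3(BJ)/def2-SVP as the reference, M06-2X/6-311+G(d,p)//B3LYP-D3(BJ)/def2-SVP gives a barrier, counted from the minimum at the reactant end of the path, that is 4.8 kcal/mol higher, in electronic energy in the gas phase.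

Now we change the basis set on the board. On the same geometries we now have a barrier of 34.7 kcal/mol in electronic energy above the minimum at the reactant end of the path at M06-2X/def2-TZVP//B3LYP-D3(BJ)/def2-SVP in the gas phase. The two ends of the step now stand at a reaction energy that comes to -9.0 kcal/mol in electronic energy between the minima at the two ends of the path at M06-2X/def2-TZVP//B3LYP-D3(BJ)/def2-SVP in the gas phase. With B3LYP-D3(BJ)/def2-SVP as the reference, M06-2X/def2-TZVP//B3LYP-D3(BJ)/def2-SVP gives a barrier, counted from the minimum at the reactant end of the path, that is 1.1 kcal/mol higher, in electronic energy in the gas phase.

What remains is the other functional, with the basis set of the geometry's own level. On those geometries we write down a barrier of 38.5 kcal/mol in electronic energy above the minimum at the reactant end of the path at ωB97X-D/def2-SVP//B3LYP-D3(BJ)/def2-SVP in the gas phase. Next to it stands a reaction energy that comes to -0.9 kcal/mol in electronic energy between the minima at the two ends of the path at ωB97X-D/def2-SVP//B3LYP-D3(BJ)/def2-SVP in the gas phase. With B3LYP-D3(BJ)/def2-SVP as the reference, ωB97X-D/def2-SVP//B3LYP-D3(BJ)/def2-SVP gives a barrier, counted from the minimum at the reactant end of the path, that is 4.9 kcal/mol higher, in electronic energy in the gas phase.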